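Start at the reactant end of the path, and take on trust only what is drawn: `CCO[C-:5]([CH:4]=[CH2:3])[N+:1]#[C:8]C>>CCO[C:5]1=[CH:4][CH2:3][C:8](C)=[N:1]1`. The step drawn here, read from left to right, is a 1,5-electrocyclisation of a C-vinyl nitrile ylide.

On the left, C5 carries the formal negative charge and three neighbours: the oxygen of the ethoxy group, C4 of the vinyl unit, and N1. N1 carries the formal positive charge and a triple bond to C8, and C8 holds a methyl group. C3 is the methylene end of the vinyl unit, and as drawn nothing joins it to C8. The molecule on the right has no formal charges and holds a five-membered ring. Its ring atoms, read round, are C5, C4, C3, C8 and N1; the ethoxy group stays on C5 and the methyl group on C8. Check the hydrogens too: C4 holds one on both sides, and C3 two on both sides.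

One bond forms, C8-C3, and it closes the ring. C4-C3 drops to a single bond, N1-C8 drops from a triple to a double bond, and C5-C4 rises to a double bond. C5-N1 is drawn single on both sides.

Energies and bond orders have to come from the calculation. Unless something else is named, an energy here is an electronic energy at B3LYP-D3(BJ)/def2-SVP in the gas phase, and a barrier is counted from the minimum at the reactant end of the path. Bond orders are Wiberg bond orders in the IAO basis.

How far apart do C8 and C3 stand on the climb? 26% into the stretch of the path in which the bonds change, the electronic energy at B3LYP-D3(BJ)/def2-SVP in the gas phase stands at 8.7 kcal/mol above the minimum at the reactant end of the path; C8-C3 is 2.59 Å long (bond order 0.22).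

Where does the transition state lie? The transition state lies at 35% of the stretch of the path in which the bonds change.

And what does C8-C3 measure at that spot? 35% into the stretch of the path in which the bonds change, the electronic energy at B3LYP-D3(BJ)/def2-SVP in the gas phase stands at 9.2 kcal/mol above the minimum at the reactant end of the path; C8-C3 is 2.48 Å long (bond order 0.30).

How high is that saddle point, then? The calculation gives a barrier of 9.2 kcal/mol in electronic energy above the minimum at the reactant end of the path at B3LYP-D3(BJ)/def2-SVP in the gas phase. Beside it stands a barrier of 7.6 kcal/mol in electronic energy above the minimum at the reactant end of the path at ωB97M-V/def2-TZVP//B3LYP-D3(BJ)/def2-SVP in the gas phase.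

How far has the bond change come at that saddle point? Judged by how far the bond change has come at the transition state, 24% (under 40% early, over 60% late), the transition state is early; the per cent of the stretch says where it lies on the way, which is another measure. The path has a single stage.

Past the saddle point, what has become of C8-C3? 49% into the stretch of the path in which the bonds change, the electronic energy at B3LYP-D3(BJ)/def2-SVP in the gas phase stands at 7.2 kcal/mol above the minimum at the reactant end of the path; C8-C3 is 2.29 Å long (bond order 0.47). The point at 49% of that stretch is not the path's end: its energy stands 53.5 kcal/mol above the minimum at the product end of the path. The whole step comes to a reaction energy of -46.3 kcal/mol in electronic energy between the minima at the two ends of the path at B3LYP-D3(BJ)/def2-SVP in the gas phase. This step's reaction energy is better taken from ωB97M-V/def2-TZVP, which on the same geometries gives -53.4 kcal/mol.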